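`COC[C:5](=[C:4]=[O:7])[C:3](C)=[O:1].C[C:8]#[CH:2]>>COC[c:5]1[c:4](=[O:7])[cH:2][c:8](C)[o:1][c:3]1C`

`CC(=O)OC[C:5](=[C:4]=[O:7])[C:3](C)=[O:1].C[C:8]#[CH:2]>>CC(=O)OC[c:5]1[c:4](=[O:7])[cH:2][c:8](C)[o:1][c:3]1C`

Read from left to right, both reactions drawn here are of one class: each is a [4+2] cycloaddition of an alpha-oxoketene with an alkyne to a 4H-pyran-4-one.

The single change between the two drawings is the group on C5: a methoxymethyl group in the methoxymethyl member, an acetoxymethyl group in the acetoxymethyl member. In each, a methylene carbon links C5 to an oxygen, and that oxygen carries a methyl group in the one case and an acetyl group in the other. The rest of the drawing is the same. One partner is the alpha-oxoketene: C5 is double-bonded to C4, C4 is double-bonded to O7, and C5 also holds C3, a ketone carbon with a methyl group and a double bond to O1. The other partner, in both reactions, is propyne, with its triple bond between C8, which bears a methyl group, and C2, which bears the hydrogen. Two new bonds form, O1-C8 and C4-C2, and no bond breaks outright. C8-C2 is left as a double bond, O1-C3 drops to a single bond, C5-C4 drops to a single bond, and C3-C5 rises to a double bond. The changed group stands on C5, which forms no new bond itself and sits next to C4, which does. Each product is a six-membered ring holding one oxygen and a ketone group, with two methyl groups and the changed group on its carbons.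

Both kinds of energy are computed on one set of geometries, optimised at B3LYP-D3(BJ)/def2-SVP, with the harmonic frequencies from there; for either member a barrier is the height above the separated molecules; the barriers are given at B3LYP-D3(BJ)/def2-SVP, in the gas phase, all of them; at 1.0 kcal/mol or less a gap counts as too close to call; a free energy here means 298.15 K and an ideal gas at 1 atm for every molecule; two freely moving molecules have become one body at the saddle point, which trades translation and rotation for vibration, and the free energy counts this trade where the electronic energy does not.

The barriers in electronic energy are 13.4 kcal/mol for the methoxymethyl member and 18.6 kcal/mol for the acetoxymethyl member, a gap of 5.2 kcal/mol with the methoxymethyl member as the lower.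

For the methoxymethyl member the barrier in free energy is 26.4 kcal/mol, for the acetoxymethyl member it is 30.8 kcal/mol: the methoxymethyl member has the lower barrier, by 4.4 kcal/mol.

Between electronic energy and free energy the two barriers move by +13.0 kcal/mol (the methoxymethyl member) and +12.2 kcal/mol (the acetoxymethyl member); taken as the acetoxymethyl member's barrier less the methoxymethyl member's, the gap is +5.2 kcal/mol in electronic energy and +4.4 kcal/mol in free energy, a move of 0.8 kcal/mol.

Taking the counted pairs of the class together, 299 pairs of 216 reactions, barriers move by 12.7 kcal/mol in the median, gaps by 0.5 kcal/mol, each taken without its sign; in eight of ten pairs the gap moves by 0.8 kcal/mol at most; the order that is called in electronic energy, in 196 pairs, stands in free energy in 170, is turned round in none and is too close to call in 26; this pair is one of those counted.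

When a further pair of the class is taken up, the gap in free energy is estimated as the gap in electronic energy, plus or minus 0.8 kcal/mol in eight cases of ten; a barrier by itself moves by 12.7 kcal/mol in the median, at least twice as far as a gap (0.5 kcal/mol); what is counted is what the change of the kind of energy does to a pair's gap, not the error of the harmonic treatment.

For this pair the gap's move is 0.8 kcal/mol: within the 0.8 kcal/mol that covers eight cases of ten; and the order stands: the lower barrier is the methoxymethyl member's in electronic energy and in free energy.

How often such an estimate holds was counted on some computed cases of the class; for further cases it may hold less often.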